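What could the forecaster see? Only the drawn structures, the bonds that change, the level and the medium. It saw no energy, no length and no bond order. I start from the same place.

I name the molecules, then I move on: partner A is `[CH2:3]=[CH:7]/[CH:1]=[CH:2]/F`, which bears C1, C2, C3 and C7, and partner B is `O=C1CC[CH:9]=[C:5]1Br`, which bears C5 and C9. On partner A the fluorine stands on C2, and C3 is the methylene end. On partner B the bromine stands on C5, which is also joined to the carbonyl carbon. C9 carries only a hydrogen beside its ring neighbours. The ring of partner B has five atoms as drawn.

Now the bookkeeping. C3-C5 forms. C2-C9 forms. C3-C7 drops to a single bond, and so does C1-C2. C5-C9 drops to a single bond as well. C7-C1 rises to a double bond. The whole change reads `F/[CH:2]=[CH:1]/[CH:7]=[CH2:3].O=C1CC[CH:9]=[C:5]1Br>>O=C1CC[C@H:9]2[C@@H:2](F)[CH:1]=[CH:7][CH2:3][C@@:5]12Br`. The reacting atoms form a ring of six at the transition state, and the approach is endo.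

Next, what the forecaster made of this. The forecaster reasoned that the carbonyl group pulls density away from C9. That end should then be the more electrophilic one. The forecaster thought that the fluorine gives only weak help to partner A. In the forecaster's view C5 would be a hard place to reach, with bromine and the carbonyl carbon both attached to it. It reasoned that C2-C9 would close tighter and that C3-C5 would stay longer at the saddle point. The forecaster judged that joining the fluorinated end to C9 would be a poor electronic pairing. It expected this pairing, and the bromine, to push the barrier up somewhat. For the overall look, it guessed a saddle point lying midway between the two sides.

Now the calculation, one thing at a time. I take geometry before energy. The optimised saddle point has C2-C9 measuring 2.05 Å at the transition state. On that distance: the forecast of 2.15 Å for C2-C9 was 0.10 Å too long, which counts as a hit. The other new bond comes next, and the same structure shows C3-C5 measuring 2.45 Å. The forecast of 2.50 Å for C3-C5 was 0.05 Å too long, which counts as a hit.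

How does the motion across the saddle divide between these two bonds? The structure has a single imaginary frequency of 512i cm-1. Within that mode, of the stretching of the two forming bonds in the imaginary mode, C2-C9 makes up 70%.

I need energies now, and I fix the convention once: energies are given in electronic energy at ωB97M-V/def2-TZVP//B3LYP-D3(BJ)/def2-SVP in the gas phase, unless something else is named, and a barrier is counted from the separated molecules. What does it cost to bend each partner into shape? Here the electronic distortion energy of partner B at B3LYP-D3(BJ)/def2-SVP in the gas phase, 12.3 kcal/mol, is smaller than that of partner A, 20.9 kcal/mol. Against that cost stands an electronic interaction energy of -20.7 kcal/mol between the two distorted partners at the transition state at B3LYP-D3(BJ)/def2-SVP in the gas phase. I commit to the barrier itself. The climb comes out as a 19.5 kcal/mol barrier in electronic energy above the separated molecules at ωB97M-V/def2-TZVP//B3LYP-D3(BJ)/def2-SVP in the gas phase. Set beside it, the blind forecast of 23.0 kcal/mol for the barrier in electronic energy above the separated molecules at ωB97M-V/def2-TZVP//B3LYP-D3(BJ)/def2-SVP in the gas phase was 3.5 kcal/mol too high. On the far side of the saddle the calculation finds a reaction energy in electronic energy between the separate, relaxed molecules of the two sides at ωB97M-V/def2-TZVP//B3LYP-D3(BJ)/def2-SVP in the gas phase that comes to -45.2 kcal/mol.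

One question is left. How far along do the bonds stand at the saddle point? A word on definitions before I answer: charges are IAO charges and bond orders are Wiberg bond orders in the IAO basis, at B3LYP-D3(BJ)/def2-SVP. For the bond to C9, C2-C9 stands at 45% of its change in bond order at the transition state. For the bond to C5, C3-C5 stands at 25% of its change in bond order. Across both, on average the two forming bonds stand at 35% of their change in bond order. As for where the saddle point lies on the way, the blind forecast that the transition state would be central does not hold: the saddle point is early.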